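I need the bonds that change in `O=[C:8]=[C:2](Cl)Cl.C1COC([C:4]#[CH:1])O1>>O=[C:8]1[C:2](Cl)(Cl)[CH:1]=[C:4]1C1OCCO1`. Two bonds have to form: C2-C1 and C8-C4. Nothing is cut outright. C2-C8 drops to a single bond. The C4-C1 triple bond drops to a double bond.

I check what sits on these atoms. C8 carries the oxygen. C2 carries two chlorines. C1 is the alkyne carbon with the hydrogen. C4 carries the five-membered ring with two oxygens. The product has a four-membered carbon ring with its oxygen on C8, and I can name the step now.

The step drawn here, read from left to right, is a [2+2] cycloaddition of a ketene with an alkyne to a cyclobutenone.

Next, the structures behind the energies. The saddle point and the minima on both sides were optimised at B3LYP-D3(BJ)/def2-SVP in the gas phase. Every other level here is a single point on those structures. So I have three open questions. How high is the barrier at the level of the optimisation? What does each other level give? How far does each one stand from that starting number?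

What follows is electronic energy at B3LYP-D3(BJ)/def2-SVP in the gas phase, with each barrier counted from the complex of the two partners, wherever nothing else is named. I begin at the optimisation level, with a barrier of 18.5 kcal/mol in electronic energy above the complex of the two partners at B3LYP-D3(BJ)/def2-SVP in the gas phase.

Now I take the single points in turn. The name nearest to the optimisation level comes next, and it brings a barrier of 18.1 kcal/mol in electronic energy above the complex of the two partners at B3LYP/6-31G(d)//B3LYP-D3(BJ)/def2-SVP in the gas phase. Then I pick up a new functional and keep it for two basis sets. With the one basis set I write down a barrier of 22.1 kcal/mol in electronic energy above the complex of the two partners at M06-2X/6-311+G(d,p)//B3LYP-D3(BJ)/def2-SVP in the gas phase. With the other I write down a barrier of 22.7 kcal/mol in electronic energy above the complex of the two partners at M06-2X/def2-TZVP//B3LYP-D3(BJ)/def2-SVP in the gas phase. Two functionals remain. The calculation has a barrier of 15.6 kcal/mol in electronic energy above the complex of the two partners at PBE0-D3(BJ)/def2-TZVP//B3LYP-D3(BJ)/def2-SVP in the gas phase for one of them. For the other I note a barrier of 21.9 kcal/mol in electronic energy above the complex of the two partners at ωB97X-D/6-311+G(d,p)//B3LYP-D3(BJ)/def2-SVP in the gas phase.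

What about the other end of the path? I go through the levels in the same order. The optimisation level has a reaction energy of -50.4 kcal/mol in electronic energy between the minima at the two ends of the path at B3LYP-D3(BJ)/def2-SVP in the gas phase. Its nearest name brings a reaction energy of -55.5 kcal/mol in electronic energy between the minima at the two ends of the path at B3LYP/6-31G(d)//B3LYP-D3(BJ)/def2-SVP in the gas phase. The pair with two basis sets comes next, starting with a reaction energy of -50.2 kcal/mol in electronic energy between the minima at the two ends of the path at M06-2X/6-311+G(d,p)//B3LYP-D3(BJ)/def2-SVP in the gas phase. Its partner has a reaction energy of -48.0 kcal/mol in electronic energy between the minima at the two ends of the path at M06-2X/def2-TZVP//B3LYP-D3(BJ)/def2-SVP in the gas phase. I write down a reaction energy of -57.4 kcal/mol in electronic energy between the minima at the two ends of the path at PBE0-D3(BJ)/def2-TZVP//B3LYP-D3(BJ)/def2-SVP in the gas phase for the next functional. I close this list with a reaction energy of -54.8 kcal/mol in electronic energy between the minima at the two ends of the path at ωB97X-D/6-311+G(d,p)//B3LYP-D3(BJ)/def2-SVP in the gas phase.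

Back to the barrier, and to the last question. How far does each single point stand from the starting number? I keep the same order. Going from B3LYP-D3(BJ)/def2-SVP to B3LYP/6-31G(d)//B3LYP-D3(BJ)/def2-SVP, in electronic energy in the gas phase, moves the barrier, counted from the complex of the two partners, by 0.4 kcal/mol: the two values count as about the same. For the pair, going from B3LYP-D3(BJ)/def2-SVP to M06-2X/6-311+G(d,p)//B3LYP-D3(BJ)/def2-SVP, in electronic energy in the gas phase, raises the barrier, counted from the complex of the two partners, by 3.6 kcal/mol. With the other basis set, going from B3LYP-D3(BJ)/def2-SVP to M06-2X/def2-TZVP//B3LYP-D3(BJ)/def2-SVP, in electronic energy in the gas phase, raises the barrier, counted from the complex of the two partners, by 4.2 kcal/mol. On to the next functional: going from B3LYP-D3(BJ)/def2-SVP to PBE0-D3(BJ)/def2-TZVP//B3LYP-D3(BJ)/def2-SVP, in electronic energy in the gas phase, lowers the barrier, counted from the complex of the two partners, by 2.9 kcal/mol. One shift remains: going from B3LYP-D3(BJ)/def2-SVP to ωB97X-D/6-311+G(d,p)//B3LYP-D3(BJ)/def2-SVP, in electronic energy in the gas phase, raises the barrier, counted from the complex of the two partners, by 3.4 kcal/mol.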